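`Br[C:7]#[N+:3][O-:1].COC(=O)[C:2](NC(C)=O)=[CH2:6]`

Look at what hangs on the atoms that have to react. On one side, C7 carries a bromine and is joined by a triple bond to N3; N3 bears a formal plus charge and holds O1, which bears a formal minus charge. This molecule is bromonitrile oxide, `Br[C:7]#[N+:3][O-:1]`. On the other side, C2 carries two groups: the methyl ester, through its carbonyl carbon, and the acetamido group, through its nitrogen. C2 has no hydrogen of its own. Its partner in the double bond, C6, is a plain methylene end with two hydrogens and no substituent. This molecule is an acrylate ester with the acetamido group on the carbon that bears the ester, `COC(=O)[C:2](NC(C)=O)=[CH2:6]`.

Two bonds form. C7-C2 joins the carbon that bears the bromine to the substituted carbon of the alkene, and O1-C6 joins the oxygen to the methylene end. In the same step, the double bond C2-C6 drops to a single bond and the triple bond C7-N3 becomes a double bond.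

The product, `COC(=O)[C@:2]1(NC(C)=O)[C:7](Br)=[N:3][O:1][CH2:6]1`, is an isoxazoline with a five-membered ring that runs C2, C7, N3, O1, C6 and back to C2. The formal charges on N3 and O1 are gone. The bromine stays on C7, which is now the ring carbon double-bonded to N3. The ester and the acetamido group both stay on C2, which sits in the ring between C7 and C6. With four different groups around it, C2 is a stereocentre, drawn here with one configuration. C6 is now the ring methylene between C2 and O1.

A card of this reaction's class is counted over 48 reactions that we have computed ourselves, each with a path that joins its two ends; each is, as drawn, a 1,3-dipolar cycloaddition of a nitrile oxide to an alkene; all of them are computed here along the path that bonds the substituted carbon of the alkene to the carbon end of the dipole, pair a nitrile oxide with a 1,1-disubstituted alkene, and vary in the group on the nitrile oxide's carbon and in the group on the acrylate carbon that bears the ester; the card was counted without this reaction, of which the same holds. Energies are electronic energies at ωB97M-V/def2-TZVP//B3LYP-D3(BJ)/def2-SVP in the gas phase; a barrier counts from the separated molecules. The card's median barrier, 11.9 kcal/mol, serves as the estimate for this reaction; eight of ten of the card's barriers lie between 9.2 kcal/mol and 14.7 kcal/mol. Tried on its own members, each left out in turn, the median of the others misses the calculated barrier by 1.8 kcal/mol on the mean; 58% of these estimates lie within two kcal/mol. For this reaction the calculation gives a barrier of 12.5 kcal/mol. Against the card's middle eight tenths this barrier lies inside the span. The estimate missed by 0.6 kcal/mol, too low; that is smaller than the card's mean error of 1.8 kcal/mol. At the saddle point, C7-C2 measures 2.20 Å to 2.29 Å in eight of ten of the card's reactions; the estimate, their median, is 2.24 Å, the calculated length 2.29 Å, 0.05 Å apart; O1-C6 measures 2.11 Å to 2.25 Å in eight of ten of the card's reactions; the estimate, their median, is 2.20 Å, the calculated length 2.18 Å, 0.02 Å apart. C7-C2 is the longer of the two forming bonds in the card's estimate and in the calculation alike. The saddle point is early, judged by how far the bond changes have come.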